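At the reactant end of the path no bond has started to change, and the two molecules stand as on the left of this scheme: `CC(=O)[N-:4][N+:1](C)=[CH2:8].C/[CH:2]=[CH:6]/[N+](=O)[O-]>>CC(=O)[N:4]1[N:1](C)[CH2:8][C@@H:6]([N+](=O)[O-])[C@@H:2]1C`. As drawn, from left to right, this step is a 1,3-dipolar cycloaddition of an azomethine imine to an alkene.

Take the left side apart atom by atom, the way a chemist reads a drawing. The azomethine imine is `CC(=O)[N-:4][N+:1](C)=[CH2:8]`, and three of its atoms take part: N4, N1 and C8. N4 carries the formal negative charge and an acetyl group, whose carbonyl carbon is bonded directly to N4. N1 carries the formal positive charge and a methyl group. It is joined to N4 by a single bond and to C8 by a double bond. C8 is a plain methylene end, with two hydrogens and no other group.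

The alkene is `C/[CH:2]=[CH:6]/[N+](=O)[O-]`. Its double bond joins C2 and C6. C2 bears a methyl group and one hydrogen. C6 bears the nitro group, attached through the nitro nitrogen, and one hydrogen. As drawn, the methyl and nitro groups stand trans across the double bond.

Now the right side: `CC(=O)[N:4]1[C@@H:2](C)[C@H:6]([N+](=O)[O-])[CH2:8][N:1]1C`. Walk around its ring from N4 to N1, on to C8, C6 and C2, and back to N4: five atoms. Two new bonds close this ring. C8-C6 forms, joining the methylene end to the carbon that bears the nitro group. N4-C2 forms, joining the nitrogen with the acetyl group to the carbon with the methyl group. C8-N1 drops to a single bond, and C6-C2 drops to a single bond. The link between the two nitrogens stays in place, and the acetyl group stays on N4, the methyl group on N1. The formal charges on N4 and N1 are gone in the product, while the nitro group keeps its own on C6. C6 and C2 are now stereocentres, each still with one hydrogen, and C8 is a ring methylene between N1 and C6.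

Between these two ends the path crosses one saddle point, of endo shape. How far have C8-C6 and N4-C2 come there?

How far a bond has come means the share that it has made of its change in Wiberg bond order between the path's two ends; energies are electronic, at B3LYP-D3(BJ)/def2-SVP, in the gas phase, counted from the complex of the two partners. The step has a barrier of 5.9 kcal/mol and a reaction energy of -34.0 kcal/mol. The saddle point has C8-C6 at 2.33 Å (bond order 0.26) and N4-C2 at 2.10 Å (bond order 0.38). 31%: so far, on the mean, the two forming bonds have come at the saddle point; over 120 steps of the class, computed alike, the median is 31%, and the middle eight tenths run from 27% to 34%: this step lies inside that span. These steps split at their median reaction energy, -37.5 kcal/mol: the more downhill half has its saddle points at a median of 31%, the other half at 32%: in this class the two halves do not part clearly; this step is of the less downhill half. Its class beside two others computed alike, in the order of their median reaction energies; each gives that median and the median of how far the bonds have come at the saddle points: this step's class, 120 steps: -37.5 kcal/mol, 31%; a ring closure of an alpha-diazoimine to a 1,2,3-triazole, 54 steps: -22.4 kcal/mol, 20%; an electrocyclic ring opening of a cyclobutene, 210 steps: -9.5 kcal/mol, 45%.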